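`[H]/[N:9]=[C:8](\C)C(C)(C)[C:3](C)([OH:6])[CH3:1]`

Question: what does replacing one methyl group on C3 by a hydroxy group do to the barrier of this methyl and proton shift, and what differs at the two transition states?

Read the structures as drawn. The methyl member is `[H]/[N:9]=[C:8](\C)C(C)(C)[C:3](C)([OH:6])[CH3:1]` and gives `CC(C)([C:8](C)([NH2:9])[CH3:1])[C:3](C)=[O:6]`; the hydroxy member is `[H]/[N:9]=[C:8](\C)C(C)(C)[C:3](O)([OH:6])[CH3:1]` and gives `CC(C)([C:8](C)([NH2:9])[CH3:1])[C:3](O)=[O:6]`. In each reactant C3 bears the methyl carbon C1, the hydroxyl oxygen O6 with its hydrogen H6, and one further group, which is the position that varies. A quaternary carbon with two methyl groups separates C3 from the imine carbon C8, which is doubly bonded to N9. Between reactant and product C3-C1 breaks, C1-C8 forms, O6-H6 breaks and N9-H6 forms, while C3-O6 rises to a double bond and C8-N9 drops to a single bond. The six reacting atoms form a ring at the saddle point. The varied group sits directly on C3, an atom that gives up one bond.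

The forecaster reasoned that C3 takes on positive, carbonyl-like character at the transition state. It reasoned that a lone pair of a hydroxy group on C3 should support the developing carbon-oxygen double bond where a methyl group could not. The forecaster thought that the carboxylic acid product would lend part of its stabilisation to the transition state. It also expected the reactant with two hydroxy groups on one carbon to be the less comfortable one. The forecaster concluded that the hydroxy member should have the lower barrier, and it expected a moderate gap since the migrating methyl and the proton shift are common to both.

Now the energies are needed, and the convention is this: barriers are counted from the reactant as the data set optimised it on its own; unless something else is named they are given in electronic energy, in the gas phase, at B3LYP-D3/TZVP. The energies are the RGD1 data set's own, at B3LYP-D3/TZVP; the set assigned each saddle point to its reaction with a trained classifier and reports no path followed from any of them at a DFT level; bond orders and charges are ours, at B3LYP-D3(BJ)/def2-SVP on the data set's geometries. The calculation gives the comparison directly: the barrier in electronic energy at B3LYP-D3/TZVP in the gas phase (above the reactant as the data set optimised it on its own) of the hydroxy member lies 3.0 kcal/mol above that of the methyl member. On which member lies below the other: the blind forecast that the hydroxy member would have the lower barrier does not hold: the barrier in electronic energy at B3LYP-D3/TZVP in the gas phase (above the reactant as the data set optimised it on its own) for the hydroxy member, 54.2 kcal/mol, is higher than that for the methyl member, 51.2 kcal/mol. On the size of the gap: the blind forecast of 4.0 kcal/mol for the gap by which the hydroxy member would lie below the other, both barriers taken in electronic energy at B3LYP-D3/TZVP in the gas phase (above the reactant as the data set optimised it on its own), came out 7.0 kcal/mol too large.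

Where each step comes out is the next point, and the calculation finds that the reaction energy in electronic energy at B3LYP-D3/TZVP in the gas phase (between the molecules of the two sides, each as the data set optimised it on its own) for the hydroxy member, -13.4 kcal/mol, is lower than that for the methyl member, -7.3 kcal/mol.

Next come the two saddle points; by bond order is meant the Wiberg bond order in the IAO basis, by charge the IAO charge, at B3LYP-D3(BJ)/def2-SVP on the data set's geometries. The group stands on C3. The bond to ask about is C3-C1, set against its forming counterpart: C3-C1 is further along than C1-C8 at the transition state of the methyl member, and at the transition state of the hydroxy member, C3-C1 is further along than C1-C8. Set against the proton's bond to oxygen, O6-H6 is further along than C3-C1 at the transition state of the methyl member, and at the transition state of the hydroxy member, C3-C1 is less advanced than O6-H6. For the two bonds to H6, O6-H6 and N9-H6 are about equally far along at the transition state of the methyl member, and at the transition state of the hydroxy member, O6-H6 and N9-H6 are about equally far along. On the position of the saddle point, the transition state is late in both members. Beyond that, the two members are about the same in the mean share of their change in bond order that the four forming and breaking bonds have made, the charge on C1, the charge on H6, the charge on C8 and the synchronicity, all at the transition state.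

The differences sit on C3 and its oxygen. For the carbon that bears the varied group, the calculation gives that the charge on C3 at the transition state of the methyl member, 0.33 e, is more negative than that at the transition state of the hydroxy member, 0.48 e. For its neighbour, the charge on O6 at the transition state of the methyl member, -0.56 e, is more positive than that at the transition state of the hydroxy member, -0.60 e. The nitrogen that receives H6 appears as N9 with a charge of -0.40 e at the transition state of the methyl member and as N9 with a charge of -0.38 e at the transition state of the hydroxy member.

Which charge on O6 goes with which barrier?

In this pair the lower barrier in electronic energy at B3LYP-D3/TZVP in the gas phase goes with the less negative charge on O6 at the transition state.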